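The bonds that have to be made and broken are named by the labels of `C[CH2:7][OH:3].C/[N:1]=[CH:2]/CC(F)(F)F>>C[CH:7]=[O:3].C[NH:1][CH2:2]CC(F)(F)F`. As drawn, from left to right, this step is an uncatalysed transfer of two hydrogens from an alcohol to an imine. The alcohol is ethanol, `C[CH2:7][OH:3]`: O3 bears H3, and C7 bears H7, a further hydrogen and a methyl group. The imine is `C/[N:1]=[CH:2]/CC(F)(F)F`, with a double bond between N1 and C2. N1 carries a methyl group. C2 carries one hydrogen and a methylene group, and that methylene group leads on to a trifluoromethyl group. Two bonds break, H7-C7 and O3-H3, and two bonds form, H7-C2 and H3-N1. H3 passes from O3 to N1, and H7 passes from C7 to C2. The two hydrogens start on neighbouring atoms and end on neighbouring atoms. C7-O3 rises to a double bond, and C2-N1 drops to a single bond. The products are acetaldehyde, `C[CH:7]=[O:3]`, in which O3 is bonded to C7 alone, and the amine `C[NH:1][CH2:2]CC(F)(F)F`, in which N1 carries the former H3 and C2 carries the former H7 beside its original hydrogen. The structures are the gas-phase ones throughout, and a solvent model is laid on them in single-point calculations; the level is B3LYP-D3(BJ)/def2-SVP throughout, and the kind of energy is electronic; as its zero a barrier has the separated molecules. This step's barrier is 18.6 kcal/mol in the gas phase and 19.5 kcal/mol in a conductor-like polarizable continuum model of toluene: the change of medium shifts the barrier by +0.9 kcal/mol. Looking at all 167 counted steps of this class, the shifts centre on a median of +0.8 kcal/mol, with eight of ten inside +0.4 kcal/mol to +1.1 kcal/mol; this step is one of the counted; it lies within that span. Where a further step of this class comes in, to get the barrier in the conductor-like model of toluene, add 0.8 kcal/mol to the one in the gas phase, plus or minus 0.4 kcal/mol (so far does the span reach from its median); the margin takes up the spread of the shift: how near a continuum model comes to a real solvent is another matter. On the present step 18.6 kcal/mol plus 0.8 kcal/mol comes out at 19.4 kcal/mol; computed in the conductor-like model of toluene, the barrier is 19.5 kcal/mol, a distance of 0.1 kcal/mol, inside the margin; the barrier in the gas phase, left as it is, lies 0.9 kcal/mol from the value computed in the conductor-like model of toluene. On the same geometries the more reliable ωB97M-V/def2-TZVP gives this step a gas-phase barrier of 29.7 kcal/mol.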